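What does the transition state of `COC(=O)C[C:5]1=[CH:3][CH2:8]S[CH2:4]1>>COC(=O)C[c:5]1[cH:3][cH:8]s[cH:4]1.[H][H]` look like, and how hard a step is it?

The forecaster thought that H8 and H4 would leave the ring together and pair up as they went. Let us walk slowly through the structures that it saw. The ring on the left has five members, one of them sulfur. C5 carries the side chain with the ester group and is double-bonded to C3. C8 and C4 flank the sulfur, and each holds two hydrogens, H8 on C8 and H4 on C4 among them. On the right stand the new ring, which has lost those two hydrogens, and a molecule of dihydrogen. In the drawing two bonds break, H8-C8 and C4-H4, and one forms, H8-H4. The ring bonds C8-C3, C3-C5 and C5-C4 lie on the way from C8 round to C4, and they will need watching as well. The step drawn here, read from left to right, is a loss of dihydrogen from a five-membered ring (a 1,4-elimination across the ring).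

Here is how the forecaster went on from there. It reasoned that the ester group stood too remote from C4 and C8 to have any influence, and it judged the parent case a fair stand-in. It thought the sulfur atom would help only slightly. The forecaster reasoned that the cost would lie in breaking two strong carbon-hydrogen bonds at once, before H8-H4 had formed to any great extent. It guessed a figure for the barrier from that cost. The forecaster pictured C4-H4 stretched well past its normal length at the saddle point. It pictured H8-H4 as short already, yet somewhat longer than in free dihydrogen. The forecaster inferred a central transition state, since the carbon-hydrogen bonds should be partly broken and H8-H4 should be largely made, while the ring should still be short of its final form.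

Now to the calculation: here the level is B3LYP-D3(BJ)/def2-TZVP//B3LYP-D3(BJ)/def2-SVP in the gas phase, energies are told in free energy (harmonic, 1 M) and a barrier is measured from the reactant at its lowest located minimum, save where something else is named. For the step as a whole, the computed figure is a reaction energy that comes to 0.6 kcal/mol between the separate, relaxed molecules of the two sides, in free energy (harmonic, 1 M) at B3LYP-D3(BJ)/def2-TZVP//B3LYP-D3(BJ)/def2-SVP in the gas phase. The saddle point on this path has a single imaginary frequency of 1521i cm-1. For the climb to it, the calculation arrives at a barrier that comes to 56.6 kcal/mol above the reactant at its lowest located minimum, in free energy (harmonic, 1 M) at B3LYP-D3(BJ)/def2-TZVP//B3LYP-D3(BJ)/def2-SVP in the gas phase. The blind forecast of 44.0 kcal/mol for the barrier in free energy (harmonic, 1 M) above the reactant at its lowest located minimum at B3LYP-D3(BJ)/def2-TZVP//B3LYP-D3(BJ)/def2-SVP in the gas phase was 12.6 kcal/mol too low.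

Next the geometry. The optimised reactant has C4-H4 at 1.10 Å at the reactant end of the path. Against that stands C4-H4 at 1.54 Å at the transition state. The forecast of 1.48 Å for C4-H4 was 0.06 Å too short, which counts as a hit. The bond on the other side of the sulfur can be set beside it: H8-C8 at the transition state, 1.54 Å, and C4-H4, 1.54 Å, are about the same. The new bond between the two hydrogens has H8-H4 at 0.76 Å at the product end of the path. Set against this is H8-H4 at 1.04 Å at the transition state. The forecast of 1.02 Å for H8-H4 was 0.02 Å too short, which counts as a hit.

To follow the ring as well we need bond orders, and by bond order is meant the Wiberg bond order in the IAO basis, by charge the IAO charge, at B3LYP-D3(BJ)/def2-SVP. The saddle point shows H8-H4 with a bond order of 0.44 at the transition state, H8-C8 with a bond order of 0.45 and C4-H4 with a bond order of 0.45. Around the ring, the same structure has C8-C3 with a bond order of 1.28, C5-C4 with a bond order of 1.25 and C3-C5 with a bond order of 1.58. For the charges on the departing hydrogens, the calculation has 0.15 e on H4 at the reactant end of the path and then 0.01 e on H4 at the transition state. The partner hydrogen shows 0.14 e on H8 at the reactant end of the path and then 0.01 e on H8 at the transition state.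

The path runs in one stage. How far have the bonds come at the saddle point? H8-H4 has covered 45% of the way to its product bond order at the transition state. H8-C8 has covered 52% of the way to its product bond order, and C4-H4 has covered 52% of the way to its product bond order. H8-C8 and C4-H4 are about equally far along at the transition state. On average the three forming and breaking bonds stand at 49% of their change in bond order at the transition state. The computed structure also has a synchronicity of 0.95 at the transition state. The blind forecast that the transition state would be central holds: the saddle point is central.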